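On seeing `COC(=O)[CH:4]=[N+:5]=[N-:1].COC(=O)C[C:3]#[C:6]C>>COC(=O)C[C:3]1=[C:6](C)[C@@H:4](C(=O)OC)[N:5]=[N:1]1` the forecaster thought of the alkyne, with no activating group on either triple-bond carbon and only a methyl and a methylene beside them. The step drawn here, read from left to right, is a 1,3-dipolar cycloaddition of a diazo compound to an alkyne. Partner A is `COC(=O)[CH:4]=[N+:5]=[N-:1]`, which bears N1, C4 and N5, and partner B is `C[C:6]#[C:3]CC(=O)OC`, which bears C3 and C6.

Read off the drawing, C4 carries one hydrogen and the ester group, N5 is the central nitrogen with the formal positive charge, and N1 is the terminal nitrogen with the formal negative charge. The triple bond of partner B joins C3, which bears a methylene with a second ester group, to C6, which bears a methyl group. Two bonds form, C4-C6 and N1-C3, and a ring of five atoms closes: C3, C6, C4, N5 and N1. In that ring C4-N5 drops to a single bond, C3 and C6 are joined by a double bond, and N5 and N1 are joined by a double bond as drawn. C4 becomes a stereocentre that keeps its hydrogen and its ester group.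

From this drawing the forecaster judged that the alkyne would be neither a strong donor nor a strong acceptor. It reasoned that the reaction would rely on orbital matching of a modest kind. It thought that bringing two molecules together would also cost translational and rotational freedom, and it expected that loss to add to a barrier counted in free energy. For the geometry, the forecaster reasoned that the nucleophilic carbon of the dipole would engage first and that the terminal nitrogen would trail. It expected a C4-C6 distance shorter than the N1-C3 distance at the transition state. It pictured both distances above bonding lengths and an alkyne that would be only slightly bent. It concluded that the transition state would be early.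

Now the energies. What follows is free energy (harmonic, 1 M) at ωB97M-V/def2-TZVP on geometries from B3LYP-D3(BJ)/def2-SVP in the gas phase, with each barrier counted from the separated molecules, wherever nothing else is named. Across the whole step the calculation places a reaction energy that comes to -33.1 kcal/mol between the separate, relaxed molecules of the two sides, in free energy (harmonic, 1 M) at ωB97M-V/def2-TZVP//B3LYP-D3(BJ)/def2-SVP in the gas phase.

What do the frontier orbitals of the two partners look like? The gap from the HOMO of partner B to the LUMO of partner A at B3LYP-D3(BJ)/def2-SVP, 4.9 eV, is smaller than the gap from the HOMO of partner A to the LUMO of partner B at B3LYP-D3(BJ)/def2-SVP, 7.0 eV. Reshaping the partners costs electronic energy, and the electronic distortion energy of partner B at B3LYP-D3(BJ)/def2-SVP in the gas phase, 12.6 kcal/mol, is smaller than that of partner A, 24.7 kcal/mol. The 24.7 kcal/mol of electronic energy to distort partner A, the 12.6 kcal/mol of electronic energy to distort partner B and the electronic interaction energy of -21.7 kcal/mol between them add up to the barrier of 15.6 kcal/mol in electronic energy above the separated molecules at B3LYP-D3(BJ)/def2-SVP in the gas phase.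

How high is the climb in free energy? The calculation arrives at a barrier of 33.5 kcal/mol above the separated molecules, in free energy (harmonic, 1 M) at ωB97M-V/def2-TZVP//B3LYP-D3(BJ)/def2-SVP in the gas phase. The blind forecast of 31.0 kcal/mol for the barrier in free energy (harmonic, 1 M) above the separated molecules at ωB97M-V/def2-TZVP//B3LYP-D3(BJ)/def2-SVP in the gas phase came out 2.5 kcal/mol too low.

How far apart are the reacting atoms at the saddle point? The stationary point has a single imaginary frequency of 469i cm-1, and the path runs in one stage. In the optimised structure the reacting atoms form a ring of five atoms, and the ester group on C4 is s-trans. For the carbon-carbon bond, the path ends with C4-C6 measuring 1.50 Å at the product end of the path, and its saddle point has C4-C6 measuring 2.27 Å at the transition state. The forecast of 2.25 Å for C4-C6 came out 0.02 Å too short, which counts as a hit. The nitrogen-carbon bond arrives at N1-C3 measuring 1.43 Å at the product end of the path, and the saddle point holds N1-C3 measuring 2.18 Å at the transition state. As to the nitrogen end, the forecast of 2.45 Å for N1-C3 came out 0.27 Å too long. The guess that C4-C6 would be shorter than N1-C3 at the transition state did not hold.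

Next come the bond orders. By bond order is meant the Wiberg bond order in the IAO basis, by charge the IAO charge, at B3LYP-D3(BJ)/def2-SVP. The bond order of C4-C6 at the transition state, 0.30, and that of N1-C3, 0.31, are about the same. Inside the two partners the optimised structure has a bond order of 1.25 for C4-N5 at the transition state, a bond order of 2.27 for N5-N1 and a bond order of 2.44 for C6-C3. The saddle point has a synchronicity of 0.98 at the transition state. How far along the path does that place it? On average the two forming bonds stand at 29% of their change in bond order at the transition state. The blind forecast that the transition state would be early holds: the saddle point is early.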